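Notes to self on the acetyl shift in `C=[C:2]([C:6](C)=O)[CH:3]=[C:4](N)N`, going to `C=[C:2]=[CH:3][C:4](N)(N)[C:6](C)=O`.

Start with what sits where. C2 carries three things: a terminal methylene group through a double bond, the acetyl group through its carbonyl carbon C6, and the neighbour C3. C3 has one hydrogen and is drawn with a double bond to C4. C4 bears two amino groups. C6 has its oxygen and a methyl group. In the product the acetyl group hangs on C4, which is now saturated and still holds both amino groups, and the methylene carbon, C2 and C3 make up an allene. The bookkeeping is short. C6-C4 forms. C6-C2 breaks. C2-C3 rises to a double bond. C4-C3 drops to a single bond. The reacting atoms C2, C3, C4 and C6 form a ring of four atoms at the transition state.

What would one expect from the drawing alone? The forecaster reasoned that the two amino groups make C4 a nucleophilic carbon (a mistake, since they make the far carbon C3 nucleophilic instead) and that C6 is an electrophile sitting close by. It reasoned that attack of C4 on C6 should therefore come ahead of the release of C6 from C2. The forecaster pictured a path in two stages, with bond making expected to precede bond breaking. The forecaster judged the reaction to be energetically unfavourable, since the product would give up the conjugation of the reactant. The four-centre arrangement should then add to the cost, and the forecaster assumed some charge separation on top of that. The forecaster concluded that the transition state would be late, since the new bond should largely exist when the old one lets go.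

Now the path itself, from the reactant end. Two conventions to fix beforehand: unless something else is named, an energy here is an electronic energy at B3LYP-D3(BJ)/def2-SVP in the gas phase, and a barrier is counted from the minimum at the reactant end of the path. Also, by bond order is meant the Wiberg bond order in the IAO basis, by charge the IAO charge.

What to look at near the start of the stretch is how the acetyl carbon stands between its two partners. 4% into the stretch of the path in which the bonds change, the electronic energy at B3LYP-D3(BJ)/def2-SVP in the gas phase stands at 31.1 kcal/mol above the minimum at the reactant end of the path; C6-C4 is 2.43 Å long (bond order 0.06), C6-C2 is 1.57 Å long (0.92).

Next question: where is the top? In the calculation, the transition state comes at 56% of the stretch of the path in which the bonds change. On that position, the blind forecast that the transition state would be late does not hold: judged by how far the bond changes have come, the transition state is central.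

How high is it? The climb comes out as an 83.9 kcal/mol barrier in electronic energy above the minimum at the reactant end of the path at B3LYP-D3(BJ)/def2-SVP in the gas phase. A single point on the same geometry yields an 86.4 kcal/mol barrier in electronic energy above the minimum at the reactant end of the path at ωB97M-V/def2-TZVP//B3LYP-D3(BJ)/def2-SVP in the gas phase. For the height, the blind forecast of 38.0 kcal/mol for the barrier in electronic energy above the minimum at the reactant end of the path at B3LYP-D3(BJ)/def2-SVP in the gas phase lies 45.9 kcal/mol under the calculated value.

Then the two bonds at C6, each followed by its own halfway mark. For the new bond, C6-C4 is half changed at 58% of the stretch of the path in which the bonds change. For the old one, C6-C2 is half changed at 51% of that stretch. As to the sequence, the blind forecast that C6-C4 would change before C6-C2 along the path has the numbers leaning against it: they put C6-C2 ahead, though not by enough on every measure for a firm call. The forecast that the path would run in two stages does not hold: the path has a single stage.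

Finally the product end of the stretch, again with an eye on C6 and its two partners. 98% into the stretch of the path in which the bonds change, the electronic energy at B3LYP-D3(BJ)/def2-SVP in the gas phase stands at 47.7 kcal/mol above the minimum at the reactant end of the path; C6-C4 is 1.65 Å long (bond order 0.84), C6-C2 is 2.41 Å long (0.07).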